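`C[Si](C)(C)O/[CH:1]=[CH:8]/[CH:2]=[CH2:7].N#C[C:5]#[CH:6]>>C[Si](C)(C)O[C@@H:1]1[CH:8]=[CH:2][CH2:7][CH:6]=[C:5]1C#N`

`CC/[CH:1]=[CH:8]/[CH:2]=[CH2:7].N#C[C:5]#[CH:6]>>CC[C@@H:1]1[CH:8]=[CH:2][CH2:7][CH:6]=[C:5]1C#N`

Each of the two reactions drawn here, read from left to right, is a Diels-Alder reaction with an alkyne as the dienophile.

The single change between the two structures is the group on C1 of the diene: the trimethylsiloxy member carries a trimethylsiloxy group there, bound to C1 through its oxygen, and the ethyl member carries an ethyl group. Each diene is an open chain of four carbons, C1, C8, C2 and C7, with double bonds at C8-C1 and C7-C2, and C7 is an unsubstituted methylene end. The partner is the same molecule in both reactions: an alkyne with its triple bond at C6-C5, a cyano group on C5 and a hydrogen on C6. In both reactions two bonds form, C7-C6 and C1-C5, and no bond breaks. C2-C8 rises to a double bond, C7-C2 and C8-C1 each drop to a single bond, and C6-C5 drops to a double bond. The varied group therefore sits directly on a reacting atom, C1, which gains the new bond C1-C5. Each product is a six-membered carbon ring with double bonds at C2-C8 and C6-C5. Its C7 is a methylene group, its C5 keeps the cyano group, and its C1 keeps the varied group.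

No structure is optimised anew for the other kind of energy: geometries and harmonic frequencies are those of B3LYP-D3(BJ)/def2-SVP; which barrier is the lower is said only for gaps over 1.0 kcal/mol; all barriers here come from one level, B3LYP-D3(BJ)/def2-SVP, in the gas phase; either member's barrier starts from the separated molecules; a free energy here means 298.15 K and an ideal gas at 1 atm for every molecule; from two separated molecules a barrier in free energy also counts the free motion that is lost when the two move as one at the saddle point, which the electronic energy leaves out.

In electronic energy one finds a barrier of 5.9 kcal/mol for the trimethylsiloxy member and of 10.2 kcal/mol for the ethyl member; the gap is 4.3 kcal/mol, and the lower barrier is the trimethylsiloxy member's.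

For the trimethylsiloxy member the barrier in free energy is 19.5 kcal/mol, for the ethyl member it is 22.4 kcal/mol: the trimethylsiloxy member has the lower barrier, by 2.9 kcal/mol.

From electronic energy to free energy the trimethylsiloxy member's barrier moves by +13.6 kcal/mol and the ethyl member's by +12.2 kcal/mol: the gap (the ethyl member's barrier less the trimethylsiloxy member's) goes from +4.3 kcal/mol to +2.9 kcal/mol and so moves by 1.4 kcal/mol.

Taking the counted pairs of the class together, 215 pairs of 239 reactions, the same change of the kind of energy moves a barrier by 12.5 kcal/mol in the median and a pair's gap by 0.4 kcal/mol, sizes without sign; eight of ten gaps move by 0.7 kcal/mol or less; 138 of the pairs have a gap that is called in electronic energy: in free energy the order is kept in 126 of these, turned round in none and too close to call in 12; the class's count takes in this pair too.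

Should a further pair of this class come up, the gap in free energy is usually found within 0.7 kcal/mol of the gap in electronic energy; the barriers themselves move at least twice as far: 12.5 kcal/mol in the median against 0.4 kcal/mol; how true the harmonic treatment is lies outside these numbers.

Worked on this pair: a move of 1.4 kcal/mol, beyond the allowance of 0.7 kcal/mol; the order of the two holds, with the trimethylsiloxy member the lower in electronic energy as in free energy.

How often such an estimate holds was counted on some computed cases of the class; for further cases it may hold less often.

Outside that comparison, on the same geometries, the more reliable ωB97M-V/def2-TZVP gives electronic barriers of 15.2 kcal/mol for the trimethylsiloxy member and 18.4 kcal/mol for the ethyl member.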